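Let's begin with what the forecaster could see: the structures, the bonds that change, the level and the medium. You get the same view here: `c1([c:3](nc(c(c1)-c1c(C)cncc1)C)[O-:5])N.C([CH2:8][Br:2])=C>>c1(-c2ccncc2C)cc(N)[c:3]([O:5][CH2:8]C=C)nc1C.[Br-:2]`. What it could not see was any number from the calculation, so it had no energy and no length to work with.

Read the drawing with me. The substrate has a pyridine ring. C3 bears O5, which has a formal negative charge, and C3 sits between the ring nitrogen and the carbon bearing the amino group. Further round the ring stand a methyl group and a second pyridine ring, which bears a methyl group of its own. In the allyl bromide, C8 is the methylene carbon, bonded to Br2 and to the vinyl group. As drawn, O5-C8 forms and C8-Br2 breaks.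

The drawing shows a halide displacement at carbon by an aryloxide.

What would you make of that? The forecaster reasoned that the oxyanion should be a moderately good nucleophile. It thought that charge spread across the ring would make O5 softer and less basic than an alkoxide. The forecaster expected the amino group to raise the nucleophilicity slightly. The forecaster argued that the vinyl group should stabilise the transition state and that bromide should be a good leaving group. Those factors should give a barrier lower than for a methyl or simple primary halide. The forecaster judged that the transition state should be early to balanced. It expected C8-Br2 to be stretched and O5-C8 to remain long.

So how large is the barrier? Behind the energies and coordinates stands OrbMol v2, a neural network potential. Note the convention: values are gas-phase electronic energy, measured from the partners' complex, except where stated. The computation shows a barrier that comes to 13.8 kcal/mol. The blind guess of 11.0 kcal/mol for the barrier proved 2.8 kcal/mol too low. One initial conformer stands behind the barrier.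

Now look inside the saddle point. Charges and Wiberg bond orders were taken from GFN2-xTB. Here you find O5-C8 with a bond order of 0.29 at the transition state, C8-Br2 with a bond order of 0.48 and C3-O5 with a bond order of 1.35. And the two partners? In this same picture, the substrate has given up charge at the saddle point, and the allyl bromide has taken up charge at the saddle point.

What about the lengths of the breaking bond? You can read a C8-Br2 distance of 1.98 Å at the reactant end and a C8-Br2 distance of 2.45 Å at the saddle. The guess of 2.30 Å for C8-Br2 lay 0.15 Å too short.

And the forming bond? The optimised structures have O5-C8 measuring 1.44 Å at the end of the path and an O5-C8 distance of 2.09 Å at the saddle. The forecast of 2.05 Å for O5-C8 came out 0.04 Å too short. The potential mimics ωB97M-V with def2-TZVPD.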